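`COC(=O)[C@H]1[C@H](C(C)=O)[C@@H:8]2[CH:7]=[N:4][C@@:5]1(C)[N:1]=[N:6]2`

C5-N1 and N6-C8 are the two bonds that have to break in `COC(=O)[C@H]1[C@H](C(C)=O)[C@@H:8]2[CH:7]=[N:4][C@@:5]1(C)[N:1]=[N:6]2>>COC(=O)[C@H]1[C@H](C(C)=O)[CH:8]=[CH:7][N:4]=[C:5]1C.[N:6]#[N:1]`. Nothing has to be made between atoms that stand unbonded on the left; what has to be made is multiple-bond character along bonds already there. C5-N4 rises to a double bond, C8-C7 rises to a double bond, C7-N4 drops to a single bond, and N1-N6 rises to a triple bond. What does the left side look like? C5 and C8 are the bridgeheads of a bicycle with three bridges: N1 and N6; N4 and C7; and the two carbons that carry the ester group and the acetyl group. C5 also bears a methyl group. What remains once N1 and N6 leave as dinitrogen? A six-membered ring of C5, N4, C7, C8 and those two carbons.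

The step drawn here, read from left to right, is a retro-Diels-Alder loss of dinitrogen from the bicyclic adduct of an azine and an alkene.

The saddle point and the minima on both sides were optimised at B3LYP-D3(BJ)/def2-SVP, and every other level here is a single point on those geometries. So three things have to be known: how high is the barrier, what is the energy of the whole step, and how far does each number differ from level to level? The level is B3LYP-D3(BJ)/def2-SVP in the gas phase and the energies are given in electronic energy, unless something else is named; a barrier is counted from the reactant at its lowest located minimum. For the climb to the saddle point, the calculation gives a barrier in electronic energy above the reactant at its lowest located minimum at B3LYP-D3(BJ)/def2-SVP in the gas phase that comes to 7.2 kcal/mol. The whole step, out to dinitrogen and the six-membered ring, has a reaction energy in electronic energy between the separate, relaxed molecules of the two sides at B3LYP-D3(BJ)/def2-SVP in the gas phase that comes to -33.7 kcal/mol.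

Does one number at one level deserve trust on its own? The basis set is the thing to test next. The first single point brings a barrier in electronic energy above the reactant at its lowest located minimum at B3LYP-D3(BJ)/def2-TZVP//B3LYP-D3(BJ)/def2-SVP in the gas phase that comes to 6.0 kcal/mol. For the whole step it brings a reaction energy in electronic energy between the separate, relaxed molecules of the two sides at B3LYP-D3(BJ)/def2-TZVP//B3LYP-D3(BJ)/def2-SVP in the gas phase that comes to -39.5 kcal/mol. How large is the shift in the barrier? Going from B3LYP-D3(BJ)/def2-SVP to B3LYP-D3(BJ)/def2-TZVP//B3LYP-D3(BJ)/def2-SVP, in electronic energy in the gas phase, lowers the barrier, counted from the reactant at its lowest located minimum, by 1.1 kcal/mol.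

A second functional comes next, on the same geometries and with the original basis set. On those geometries, the calculation yields a barrier in electronic energy above the reactant at its lowest located minimum at ωB97X-D/def2-SVP//B3LYP-D3(BJ)/def2-SVP in the gas phase that comes to 11.8 kcal/mol. The whole step comes out with a reaction energy in electronic energy between the separate, relaxed molecules of the two sides at ωB97X-D/def2-SVP//B3LYP-D3(BJ)/def2-SVP in the gas phase that comes to -32.0 kcal/mol. And the shift in the barrier? Going from B3LYP-D3(BJ)/def2-SVP to ωB97X-D/def2-SVP//B3LYP-D3(BJ)/def2-SVP, in electronic energy in the gas phase, raises the barrier, counted from the reactant at its lowest located minimum, by 4.7 kcal/mol.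

One combination is still open: the second functional with the other basis set. Here the calculation has a barrier in electronic energy above the reactant at its lowest located minimum at ωB97X-D/def2-TZVP//B3LYP-D3(BJ)/def2-SVP in the gas phase that comes to 10.8 kcal/mol. The whole step stands at a reaction energy in electronic energy between the separate, relaxed molecules of the two sides at ωB97X-D/def2-TZVP//B3LYP-D3(BJ)/def2-SVP in the gas phase that comes to -37.3 kcal/mol. What is the shift this time? Going from B3LYP-D3(BJ)/def2-SVP to ωB97X-D/def2-TZVP//B3LYP-D3(BJ)/def2-SVP, in electronic energy in the gas phase, raises the barrier, counted from the reactant at its lowest located minimum, by 3.7 kcal/mol.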